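Which groups sit at the reacting atoms of `Clc1ccc(C[C:6]#[CH:4])cc1.C[S:7][OH:8]>>C[S@:7](/[CH:4]=[CH:6]/Cc1ccc(Cl)cc1)=[O:8]`? In the alkyne `[CH:4]#[C:6]Cc1ccc(Cl)cc1`, C4 is the terminal carbon and bears a hydrogen, while C6 is the inner carbon and bears a methylene group, which links it to a para-chlorophenyl ring. In the sulfenic acid `C[S:7][OH:8]`, S7 bears a methyl group and O8, and O8 bears H8.

As drawn, from left to right, this step is a syn addition of a sulfenic acid to an alkyne over five centres, giving the vinyl sulfoxide.

Which bonds change? Two bonds form and one breaks. The bond that breaks is O8-H8, inside the sulfenic acid. The bonds that form join the acid to the two alkyne carbons.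

What is new in the product `C[S@@:7](=[O:8])/[CH:4]=[CH:6]/Cc1ccc(Cl)cc1`? C6 now bears the former H8 through the new bond C6-H8, next to its methylene group. C4 now bears sulfur through the new bond C4-S7, next to its hydrogen. C6-C4, a triple bond in the alkyne, is a double bond in the product. S7 bears the methyl group, C4 and O8, and the sulfur-oxygen bond, single in the acid, is drawn double in the sulfoxide.

Both barriers count from the separated molecules, at B3LYP-D3(BJ)/def2-SVP, with geometries and harmonic frequencies of that level, as ideal gases at 298.15 K and 1 atm each; in this class two molecules meet at the saddle point.

The Gibbs free energy of activation is the electronic barrier plus the changes in zero-point energy and thermal enthalpy, plus the entropy term, which is minus the temperature times the change in entropy.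

In electronic energy the barrier is 9.4 kcal/mol, in free energy 20.3 kcal/mol: this step's correction comes to +10.9 kcal/mol.

The entropy term alone comes to +12.6 kcal/mol: at the saddle point two molecules move as one unit, and free motion has turned into vibration.

The class is counted over 338 steps: their median correction is +10.7 kcal/mol, and four in five of them fall between +9.4 kcal/mol and +12.2 kcal/mol; the step told here lies inside that range.

Add 10.7 kcal/mol to a further step's electronic barrier to estimate its barrier in free energy; of the class's counted steps at least four in five lay within the margin, 1.5 kcal/mol.

This step's own sum, 20.1 kcal/mol, misses the computed 20.3 kcal/mol by 0.2 kcal/mol: inside the margin.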